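Take a look at the two molecules on the board, `CC(C)[N:5]=[N+:1]=[N-:2]` and `FC(F)C[C:9]#[CH:6]`. On the azide, N5 carries the isopropyl group, N1 stands in the middle, and N2 at the other end carries no group at all. On the alkyne, C6 carries a hydrogen, while C9 carries the difluoroethyl group, a methylene with a difluoromethyl group on it.

What can these two do? Each end of the azide must meet an end of the alkyne, and you can pair them in two ways. One way is `CC(C)[N:5]=[N+:1]=[N-:2].FC(F)C[C:9]#[CH:6]>>CC(C)[n:5]1[n:1][n:2][cH:6][c:9]1CC(F)F`. Here N5-C9 and N2-C6 are the new bonds, and the five-membered ring of `CC(C)[n:5]1[n:1][n:2][cH:6][c:9]1CC(F)F` has the isopropyl group and the difluoroethyl group on neighbouring atoms, N5 and C9. We call this the substituted carbon at substituted nitrogen path. The other way is `CC(C)[N:5]=[N+:1]=[N-:2].FC(F)C[C:9]#[CH:6]>>CC(C)[n:5]1[n:1][n:2][c:9](CC(F)F)[cH:6]1`. Here N5-C6 and N2-C9 are the new bonds, and in the five-membered ring of `CC(C)[n:5]1[cH:6][c:9](CC(F)F)[n:2][n:1]1` the atom C6 stands between N5 and C9. We call this the substituted carbon at terminal nitrogen path.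

What would you expect from the drawings alone? Let us hear what a blind forecaster thought. The forecaster reasoned that the isopropyl group on N5 would feel the difluoroethyl group on C9 as those two atoms came together. The forecaster thought that the other pairing would keep the two groups across the ring from each other. The forecaster argued that the difluoroethyl group would pull electron density out of the alkyne through the saturated carbon. The forecaster reasoned that the filled orbital of the azide would then pair with the empty orbital of the alkyne. It expected the filled orbital to be concentrated on N5 and the empty one to be larger at C6. The forecaster judged that both arguments would point to the pairing of N5 with C6 and N2 with C9. The forecaster expected that the substituted carbon at terminal nitrogen path would have the lower barrier.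

For the energies, unless the sentence names something else, read every energy as electronic energy at ωB97M-V/def2-TZVP on geometries from B3LYP-D3(BJ)/def2-SVP in the gas phase and every barrier as measured from the separated molecules. The blind forecast that the substituted carbon at terminal nitrogen path would have the lower barrier does not hold: the barrier in electronic energy above the separated molecules at ωB97M-V/def2-TZVP//B3LYP-D3(BJ)/def2-SVP in the gas phase on the substituted carbon at terminal nitrogen path, 19.1 kcal/mol, and that on the substituted carbon at substituted nitrogen path, 19.1 kcal/mol, are about the same.

How do the two saddle points look? Start with the substituted carbon at substituted nitrogen path and its two new bonds. N5-C9 at the transition state of the substituted carbon at substituted nitrogen path, 2.21 Å, is longer than N2-C6, 2.14 Å. A word on the bond orders you are about to meet: bond orders are Wiberg bond orders in the IAO basis, at B3LYP-D3(BJ)/def2-SVP. What do they say about these two bonds? N5-C9 stands at 21% of its change in bond order at the transition state of the substituted carbon at substituted nitrogen path, and N2-C6 stands at 23% of its change in bond order. At the transition state of the substituted carbon at substituted nitrogen path, N2-C6 and N5-C9 are about equally far along.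

Now turn to the substituted carbon at terminal nitrogen path, with N5-C6 and N2-C9 as its new bonds. N5-C6 at the transition state of the substituted carbon at terminal nitrogen path, 2.15 Å, is shorter than N2-C9, 2.24 Å. N5-C6 stands at 23% of its change in bond order at the transition state of the substituted carbon at terminal nitrogen path, and N2-C9 stands at 21% of its change in bond order. N5-C6 and N2-C9 are about equally far along at the transition state of the substituted carbon at terminal nitrogen path. And where do these saddle points stand on the way from the separate molecules to the ring? The transition state is early in both paths.

Now set the two barriers you have met side by side: the barrier in electronic energy above the separated molecules at ωB97M-V/def2-TZVP//B3LYP-D3(BJ)/def2-SVP in the gas phase of the substituted carbon at substituted nitrogen path and that of the substituted carbon at terminal nitrogen path lie 0.0 kcal/mol apart, which counts as about the same. The substituted carbon at substituted nitrogen path and the substituted carbon at terminal nitrogen path lie too close to name a winner.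

And the two rings at the end of each path? The reaction energy in electronic energy between the separate, relaxed molecules of the two sides at ωB97M-V/def2-TZVP//B3LYP-D3(BJ)/def2-SVP in the gas phase on the substituted carbon at substituted nitrogen path, -75.7 kcal/mol, is higher than that on the substituted carbon at terminal nitrogen path, -76.8 kcal/mol.

One more look at the barriers remains. Turn to the method behind the geometries, and you find a 12.1 kcal/mol barrier in electronic energy above the separated molecules at B3LYP-D3(BJ)/def2-SVP in the gas phase on the substituted carbon at substituted nitrogen path. Beside it stands a 13.1 kcal/mol barrier in electronic energy above the separated molecules at B3LYP-D3(BJ)/def2-SVP in the gas phase on the substituted carbon at terminal nitrogen path.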